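Where is the alcohol's proton at the saddle point of this step: on its own oxygen, on the acetate, or between the two?

The step as drawn: `Cn1cc([C@@H]2O[C@H](CO)[C@@H]([OH:8])[C@@H]2F)c(=O)[nH]c1=O.CN(C)c1cc[n+:1]([C:9](C)=O)cc1.CC(=O)[O-:6]>>Cn1cc([C@@H]2O[C@H](CO)[C@@H]([O:8][C:9](C)=O)[C@@H]2F)c(=O)[nH]c1=O.CC(=O)[OH:6].CN(C)c1cc[n:1]cc1`.

The drawing shows an acyl transfer from an acyl pyridinium ion to an alcohol, with a carboxylate taking the proton.

Reading the structures: O8 is the hydroxyl oxygen on a ring carbon of the substrate, and it carries H8. One neighbouring ring carbon bears the fluorine, and the other bears the hydroxymethyl group, whose own hydroxyl is untouched in the drawing. The same ring also carries a methylated heterocycle with two carbonyl groups. In the acetyl dimethylaminopyridinium, C9 is the carbonyl carbon of the acetyl group, bonded to N1, the ring nitrogen with the formal positive charge. The dimethylamino group stands opposite N1 on that ring. In the acetate, O6 carries the formal negative charge.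

What has to change: O8-C9 forms and H8-O6 forms; C9-N1 breaks and O8-H8 breaks. So C9 trades N1 for O8, and H8 trades O8 for O6.

A note on terms: GFN2-xTB supplied the Wiberg bond orders.

How far has each bond changed at the saddle point? And what does the carbon side look like next to the proton side?

Proton side, reference lengths: O8-H8 at 0.99 Å at the reactant end and H8-O6 at 0.98 Å at the end of the path. At the transition state, H8 has O8-H8 of length 1.29 Å at the saddle point and H8-O6 at 1.13 Å at the saddle. The same atom carries a bond order of 0.30 for O8-H8 and a bond order of 0.53 for H8-O6.

Now the carbon side. For C9 and N1, the calculation finds C9-N1 at 1.47 Å at the path's start and C9-N1 at 1.53 Å at the saddle point. For O8 and C9, the optimised structures have O8-C9 measuring 2.08 Å in the transition structure and O8-C9 at 1.37 Å at the end of the path. The bonding at C9 in the saddle point carries a bond order of 0.23 for O8-C9 at the transition state and a bond order of 0.83 for C9-N1.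

How high is the climb, and where does the step come out? One line on the energies: the scale is gas-phase electronic energy, from the minimum on the reactant side; in that minimum the molecules lie together as one complex.

The neural network potential OrbMol v2 produced the coordinates and energies. The potential mimics ωB97M-V with def2-TZVPD. A small network taught on like steps at the potential's target DFT level adjusted the electronic energies and left the geometries unchanged.

The climb comes out as a barrier of 7.5 kcal/mol. The start is one located arrangement of the partners, in one conformer, which need not be the lowest.

For the step as a whole, the computation gives a reaction energy of -14.5 kcal/mol, between the minima at either end, with the products still together as one complex. Zero-point energy is missing from the electronic energies, and a hydrogen moves in this step. The path ends with the pyridine off the carbon, and a shallow adduct in between cannot be ruled out at the reference level.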